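`C[B:1](C)[O:8][CH:6]=[CH2:7].C[C@H](F)[CH:5]=[O:3]`

The ring in which the bonds change holds six atoms, B1, O8, C6, C7, C5 and O3, in the reaction `C[B:1](C)[O:8][CH:6]=[CH2:7].C[C@H](F)[CH:5]=[O:3]>>C[C@H](F)[C@@H:5]([CH2:7][CH:6]=[O:8])[O:3][B:1](C)C`. The step drawn here, read from left to right, is an aldol addition of a boron enolate to an aldehyde over a ring of six in which boron passes from the enolate's oxygen to the aldehyde's. The left side holds two molecules. The boron enolate `[CH2:7]=[CH:6][O:8][B:1](C)C` has B1 bound to O8 and two methyl groups on boron, and its carbon-carbon double bond joins C6 to C7, a methylene end. The aldehyde `C[C@H](F)[CH:5]=[O:3]` has its carbonyl group in C5 and O3, and the carbon attached to C5 is a stereocentre that bears a fluorine atom and a methyl group. The right side holds one molecule, the boron alkoxide `C[B:1](C)[O:3][C@H:5]([CH2:7][CH:6]=[O:8])[C@H](C)F`. C7-C5 forms and links the methylene end of the enolate to the carbonyl carbon of the aldehyde. B1-O3 forms and O8-B1 breaks. C6-O8 rises to a double bond, and C6 with O8 is the aldehyde group of the product. C7-C6 drops to a single bond, and O3-C5 drops to a single bond. C5 has no configuration in the aldehyde; in the product it is a second stereocentre, drawn with a defined configuration beside the fluorine-bearing carbon. A reaction energy here is the product side's energy less the reactant side's, taken between the separate, relaxed molecules of the two sides; the class is one in which two molecules become one; energies, geometries and harmonic frequencies alike come from B3LYP-D3(BJ)/def2-SVP, gas phase; for the free energies every species is an ideal gas at 1 atm and 298.15 K; the entropy term is minus the temperature times the change of entropy, product side less reactant side, a plus sign for entropy lost. This step's reaction energy: -31.9 kcal/mol in electronic energy, -15.3 kcal/mol in free energy; the correction is +16.6 kcal/mol. The entropy term, taken alone, is +13.8 kcal/mol: joining two molecules into one turns translation and rotation into vibration; the rest of the correction, +2.8 kcal/mol, is zero-point energy and thermal enthalpy. Across all classes, over 30,148 computed steps in which two molecules become one (none larger than 28 non-hydrogen atoms), the middle one of the corrections is +18.1 kcal/mol; four in five stay between +16.0 kcal/mol and +19.8 kcal/mol; where no class is known, the rule by the count of molecules serves: add 18.1 kcal/mol to the electronic reaction energy and keep a margin of 2.1 kcal/mol. That margin comes from the classes counted, most of them cycloadditions, and does not hold for every class: many steps that join two molecules add only about 15 kcal/mol. Within the class, over 70 counted steps, the correction has its median at +16.3 kcal/mol; +15.0 kcal/mol to +16.9 kcal/mol holds four of five; this step lies inside that range. Knowing the class sharpens the estimate: add 16.3 kcal/mol to the electronic reaction energy of a further step to reach the one in free energy, margin 1.3 kcal/mol (how far that range reaches from its median: at least four in five of the counted steps stay within that margin); a margin here is on the correction alone, not on the reaction energy's own accuracy. This step by the count of molecules: -13.8 kcal/mol, against -15.3 kcal/mol from the calculation, a gap of 1.5 kcal/mol, inside the count's margin of 2.1 kcal/mol. The class's rule, worked likewise: -31.9 kcal/mol plus 16.3 kcal/mol gives -15.6 kcal/mol, and that lies 0.3 kcal/mol from the computed -15.3 kcal/mol, inside the class's margin of 1.3 kcal/mol; here the class's rule comes nearer.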